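`O=[C:7]=[C:5](F)F.CC(C)(C)[C:8]#[CH:9]>>CC(C)(C)[C:8]1=[CH:9][C:5](F)(F)[C:7]1=O`

`O=[C:7]=[C:5](F)F.CO[C:8]#[CH:9]>>CO[C:8]1=[CH:9][C:5](F)(F)[C:7]1=O`

The two reactions shown share their class: either one, taken from left to right as drawn, is a [2+2] cycloaddition of a ketene with an alkyne to a cyclobutenone.

One group is swapped: the tert-butyl member carries a tert-butyl group where the methoxy member carries a methoxy group. Each left-hand side holds two separate molecules, the same ketene and a terminal alkyne bearing the varied group. Each right-hand side is a single molecule with a four-membered ring, a cyclobutenone.

The bond changes are the same in both members. C5-C9 forms, joining the difluorinated ketene carbon to the hydrogen-bearing alkyne carbon. C7-C8 forms, joining the carbonyl carbon to the substituted alkyne carbon. No pair of bonded atoms comes apart; what goes is one bond from each of two multiple bonds. C5-C7, a double bond on the left, drops to a single bond, and C8-C9, a triple bond on the left, is a double bond on the right.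

The varied group sits directly on C8, an atom whose bonds change, on both sides. On the left, C8 is an alkyne carbon; on the right, it is a ring carbon next to C7 and C9, and two ring bonds from C5. In the tert-butyl member, the group's quaternary carbon is attached to C8; in the methoxy member, its oxygen is attached to C8, with the methyl group one atom further off.

The same structures, optimised at B3LYP-D3(BJ)/def2-SVP, are used for both kinds of energy, and the harmonic frequencies come from that level; two reaction energies within 1.0 kcal/mol of each other are too close to call; otherwise the more negative one is named as the lower; neither the level nor the medium changes: each number is a reaction energy at B3LYP-D3(BJ)/def2-SVP in the gas phase; for both members the reaction energy is taken between the separate, relaxed molecules of the two sides, right-hand side less left-hand side; in the free energies the temperature is 298.15 K and each molecule is an ideal gas at 1 atm; both reactions join two molecules into one; the entropy lost with the free motion of two molecules enters only the free energy, with a plus sign.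

In electronic energy the reaction energy of the tert-butyl member is -75.0 kcal/mol and that of the methoxy member -84.2 kcal/mol; the methoxy member's reaction energy is the lower of the two, by 9.2 kcal/mol.

The reaction energies in free energy are -58.6 kcal/mol (the tert-butyl member) and -67.8 kcal/mol (the methoxy member): a difference of 9.2 kcal/mol, and the methoxy member lies lower.

On paper, the methoxy member's reaction forwards and the tert-butyl member's backwards add up to an exchange, whose energy is the methoxy member's reaction energy less the tert-butyl member's.

As the kind of energy changes, the tert-butyl member's reaction energy shifts by +16.4 kcal/mol, the methoxy member's by +16.4 kcal/mol; the difference is -9.2 kcal/mol both times: unchanged to the tenth.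

For 83 counted pairs from 74 reactions of the class, a pair's difference changes by a median of 0.7 kcal/mol, against 15.9 kcal/mol for a reaction energy alone, both as sizes; in eight pairs out of ten the change is 1.4 kcal/mol or less; of 77 pairs with a lower member in electronic energy, that member is still the lower in free energy in 70, the other one in none, and the call is too close in 7; this pair was itself counted for the class.

On a further pair from this class, the difference in electronic energy is kept as the estimate in free energy, with 1.4 kcal/mol either way covering eight cases out of ten; in 70 of the 77 ranked pairs the lower member stays the same; for a single reaction energy the median shift is 15.9 kcal/mol: at least twice a difference's 0.7 kcal/mol; what is measured is the change of the kind of energy, not the error of the harmonic treatment.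

In this pair the difference is the same to the tenth at both settings, within the rule's 1.4 kcal/mol; and the methoxy member keeps the lower reaction energy from electronic energy to free energy.

How often such an estimate holds was counted on some computed cases of the class; for further cases it may hold less often.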